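`c1ccc([C:7]#[N+:1][S-:5])cc1.c1coc(C[C:8]#[CH:6])n1>>c1ccc(-[c:7]2[n:1][s:5][c:8](Cc3ncco3)[cH:6]2)cc1`

`c1ccc([C:7]#[N+:1][S-:5])cc1.CC(=O)OCC[C:8]#[CH:6]>>CC(=O)OCC[c:8]1[s:5][n:1][c:7](-c2ccccc2)[cH:6]1`

As drawn, from left to right, either reaction is a 1,3-dipolar cycloaddition of a nitrile sulfide to an alkyne.

Both the oxazol-2-yl member and the acetoxymethyl member start from the same molecule, benzonitrile sulfide: a phenyl ring sits on C7, a triple bond joins C7 to N1, and N1 carries S5, with the plus charge drawn on N1 and the minus charge on S5. The partner in both reactions is a terminal alkyne, with a triple bond between C6 and C8; C6 carries the hydrogen and C8 carries the side chain. The bond changes are the same in both reactions. Two bonds form, C7-C6 and S5-C8, and none breaks as drawn. The atoms S5, N1, C7, C6 and C8 close into a five-membered ring, and the sulfur-nitrogen bond stays in place as one of its sides.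

In both alkynes, C8 carries a methylene. The changed group sits on that methylene, one atom away from C8 and on no reacting atom itself. In the oxazol-2-yl member it is an oxazole ring, five-membered, with one oxygen and one nitrogen, attached through the carbon between those two atoms. In the acetoxymethyl member it is a second methylene bonded to the oxygen of an acetate. Each product is an isothiazole with the phenyl ring on C7, hydrogen on C6 and the side chain on C8.

No structure is optimised anew for either level: the geometries are those of B3LYP-D3(BJ)/def2-SVP; the kind of energy and the medium stay the same throughout: electronic energy, in the gas phase; two barriers that lie 1.0 kcal/mol or less apart count as too close to call; either member's barrier starts from the separated molecules.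

The oxazol-2-yl member comes to a barrier of 13.9 kcal/mol at B3LYP/def2-SVP, the acetoxymethyl member to one of 17.0 kcal/mol; the oxazol-2-yl member's is the lower by 3.1 kcal/mol.

For the oxazol-2-yl member the barrier at B3LYP-D3(BJ)/def2-SVP is 6.7 kcal/mol, for the acetoxymethyl member it is 5.4 kcal/mol: the two lie 1.3 kcal/mol apart, and the acetoxymethyl member has the lower barrier.

Between B3LYP/def2-SVP and B3LYP-D3(BJ)/def2-SVP the two barriers move by -7.2 kcal/mol (the oxazol-2-yl member) and -11.6 kcal/mol (the acetoxymethyl member); the gap, the acetoxymethyl member's barrier less the oxazol-2-yl member's, goes from +3.1 kcal/mol to -1.3 kcal/mol: a move of 4.4 kcal/mol.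

For the 343 pairs counted in this class, which 273 reactions make up, the sizes of the moves have these medians: 7.8 kcal/mol for a barrier, 0.3 kcal/mol for a gap; for eight of ten gaps the move is 0.9 kcal/mol or less; of the 128 pairs whose gap is called at B3LYP/def2-SVP, the order at B3LYP-D3(BJ)/def2-SVP is the same in 87, the reverse in 10 and too close to call in 31; this pair is among those counted.

Turning to a further pair of the class, what the gap is at B3LYP/def2-SVP serves as the estimate at B3LYP-D3(BJ)/def2-SVP, and eight of ten stay within 0.9 kcal/mol of that; against a gap's 0.3 kcal/mol, a barrier's own median move is 7.8 kcal/mol: twice as much or more; these numbers are on the change of level alone, not on how true either level is.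

This pair's own move of the gap, 4.4 kcal/mol, lies beyond the 0.9 kcal/mol that covers eight cases of ten; the order of the two turns round, from the oxazol-2-yl member as the lower at B3LYP/def2-SVP to the acetoxymethyl member at B3LYP-D3(BJ)/def2-SVP.

How often such an estimate holds was counted on some computed cases of the class; for further cases it may hold less often.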